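`NC1(N)[CH2:7][CH:1]1[OH:2].[CH2:9]=[CH2:6]`

Two bonds have to be made in this step, C9-H2 and C7-C6, and two have to be broken, O2-H2 and C7-C1. Alongside these, C1-O2 rises to a double bond and C6-C9 drops to a single bond. The starting pair consists of `NC1(N)[CH2:7][CH:1]1[OH:2]`, a three-membered ring with two amino groups on one carbon and a hydroxyl group on C1, and ethene, `[CH2:9]=[CH2:6]`. C7-C1 is a bond of that ring, so the ring opens. The product `[CH3:9][CH2:6][CH2:7]C(N)(N)[CH:1]=[O:2]` holds no ring: C1 and O2 make up an aldehyde group, and C7, C6 and C9 stand in one open chain that ends at C9, the carbon that now carries H2.

At the saddle point, the reacting atoms form a ring of six atoms. This saddle point and the minima on both sides were optimised at B3LYP-D3(BJ)/def2-SVP, and every other level in this discussion is a single point on those geometries. Two matters remain open for this one case. What does going to M06-2X/def2-TZVP do to the barrier, and what does going to ωB97M-V/def2-TZVP do? And how high is the barrier at each of the three levels?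

Throughout this discussion, energies are given in electronic energy at B3LYP-D3(BJ)/def2-SVP in the gas phase, unless something else is named, and a barrier is counted from the separated molecules. Beginning with the shifts, in electronic energy in the gas phase, the change from B3LYP-D3(BJ)/def2-SVP to M06-2X/def2-TZVP//B3LYP-D3(BJ)/def2-SVP raises the barrier, counted from the separated molecules, by 8.2 kcal/mol. With the second single-point level, in electronic energy in the gas phase, the change from B3LYP-D3(BJ)/def2-SVP to ωB97M-V/def2-TZVP//B3LYP-D3(BJ)/def2-SVP raises the barrier, counted from the separated molecules, by 7.6 kcal/mol. As for the barriers themselves, the barrier in electronic energy above the separated molecules in the gas phase, always with the saddle point and the minima on both sides as optimised at B3LYP-D3(BJ)/def2-SVP, comes to 36.8 kcal/mol at B3LYP-D3(BJ)/def2-SVP, 45.0 kcal/mol at M06-2X/def2-TZVP and 44.5 kcal/mol at ωB97M-V/def2-TZVP.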